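`CC[C:9](=[O:5])[CH2:1][B:8](C)C`

I start with the bonds. B8-O5 has to form and B8-C1 has to break, and I write the step down at once: `CC[C:9](=[O:5])[CH2:1][B:8](C)C>>CC[C:9]([O:5][B:8](C)C)=[CH2:1]`. The step drawn here, read from left to right, is a 1,3-shift of boron from carbon to oxygen in an alpha-boryl ketone.

Now the reactant, atom by atom: `CC[C:9](=[O:5])[CH2:1][B:8](C)C`. C1 is a methylene carbon. It is bonded to B8 on one side and to C9 on the other. C9 is the carbonyl carbon, O5 is its oxygen, and an ethyl group sits on C9 as well. B8 carries two methyl groups. O5 has no bond to B8 in this structure.

Now the product: `CC[C:9]([O:5][B:8](C)C)=[CH2:1]`. B8 is bonded to O5 here, and it still carries its two methyl groups. C1 has become a terminal methylene, with no bond to B8. I commit to the drawing: C1-C9 rises to a double bond, and C9-O5 drops to a single bond. C9 is bonded to both C1 and O5 on either side of the arrow. The ethyl group and both methyl groups appear unchanged on both sides. So the change is confined to C1, C9, O5 and B8.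

That is all the drawing gives me. From here I need the calculation, and I fix the terms once. Energies are given in electronic energy at B3LYP-D3(BJ)/def2-SVP in the gas phase, unless something else is named, and a barrier is counted from the minimum at the reactant end of the path. Bond orders are Wiberg bond orders in the IAO basis. The path has a single stage.

Where on the way does the transition state lie? The transition state comes at 43% of the stretch of the path in which the bonds change. I go to that point and look at B8, with O5 on one side and C1 on the other. 43% into the stretch of the path in which the bonds change, the electronic energy at B3LYP-D3(BJ)/def2-SVP in the gas phase stands at 8.5 kcal/mol above the minimum at the reactant end of the path; B8-O5 is 1.57 Å long (bond order 0.71), B8-C1 is 1.88 Å long (0.56).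

How high is that climb? The calculation gives a barrier of 8.5 kcal/mol in electronic energy above the minimum at the reactant end of the path at B3LYP-D3(BJ)/def2-SVP in the gas phase. Beside it stands a barrier of 7.1 kcal/mol in electronic energy above the minimum at the reactant end of the path at ωB97M-V/def2-TZVP//B3LYP-D3(BJ)/def2-SVP in the gas phase.

How far have the bond changes come at this saddle point? Judged by how far the bond changes have come at the transition state, 50% on average (under 40% early, over 60% late), the transition state is central; the per cent of the stretch says where it lies on the way, which is another measure.

Next I go on along the path and read B8-O5 and B8-C1 again. 74% into the stretch of the path in which the bonds change, the electronic energy at B3LYP-D3(BJ)/def2-SVP in the gas phase stands at 7.7 kcal/mol below the minimum at the reactant end of the path; B8-O5 is 1.41 Å long (bond order 1.01), B8-C1 is 2.63 Å long (0.04). The point at 74% of that stretch is not the path's end: its energy stands 11.7 kcal/mol above the minimum at the product end of the path. In the calculation, the step has a -19.4 kcal/mol reaction energy in electronic energy between the minima at the two ends of the path at B3LYP-D3(BJ)/def2-SVP in the gas phase.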